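Take the drawing first, and read it with me: `FC(F)(F)C(F)(F)[C:2](CCC/[CH:4]=[CH:1]/[CH:8]=[CH2:7])=[CH2:5]>>FC(F)(F)C(F)(F)[C@@:2]12CCC[C@@H:4]1[CH:1]=[CH:8][CH2:7][CH2:5]2`. You can see that C2 carries the pentafluoroethyl group and is double-bonded to the methylene end C5. A chain of three methylene groups links C2 to C4. C4 is double-bonded to C1, C1 is joined to C8, and C8 is double-bonded to the methylene end C7. So what has to happen? C7-C5 forms, and C4-C2 forms. C1-C4 drops to a single bond, C7-C8 drops to a single bond, C5-C2 drops to a single bond, and C8-C1 rises to a double bond. The drawn product holds a five-membered ring fused to a six-membered ring, and C2 ends up with four carbon neighbours. At the saddle point the ring fusion is cis. The step drawn here, read from left to right, is an intramolecular Diels-Alder reaction.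

What might you make of these groups before any calculation? The forecaster reasoned that the pentafluoroethyl group would polarize the alkene and make C5 its electrophilic end. The forecaster expected C7 to be the most nucleophilic position of the diene, so C7-C5 should change before C4-C2. It argued that the new quaternary centre at C2 would delay C4-C2. The path should then run in a single stage with no intermediate. The forecaster reasoned that the fluoroalkyl group should lower the barrier a little. It judged that the quaternary centre, the cis ring fusion and the short tether would eat into that gain. The transition state should be central, with both new bonds partly formed.

Now for the calculation, and two conventions to keep in mind: the level is B3LYP-D3(BJ)/def2-SVP in the gas phase and the energies are given in electronic energy, unless something else is named; a barrier is counted from the minimum at the reactant end of the path. The charges are IAO charges and the bond orders are of Wiberg's kind, in the IAO basis.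

Where does the transition state lie? The transition state comes at 45% of the stretch of the path in which the bonds change. Look at C7-C5 and C4-C2 there: 45% into the stretch of the path in which the bonds change, the electronic energy at B3LYP-D3(BJ)/def2-SVP in the gas phase stands at 18.0 kcal/mol above the minimum at the reactant end of the path; C7-C5 is 2.14 Å long (bond order 0.42), C4-C2 is 2.39 Å long (0.28). The blind forecast that the transition state would be central does not hold: judged by how far the bond changes have come, the transition state is early.

How high is the climb? The path has a barrier in electronic energy above the minimum at the reactant end of the path at B3LYP-D3(BJ)/def2-SVP in the gas phase that comes to 18.0 kcal/mol. Beside it stands a barrier in electronic energy above the minimum at the reactant end of the path at ωB97M-V/def2-TZVP//B3LYP-D3(BJ)/def2-SVP in the gas phase that comes to 22.9 kcal/mol. The blind forecast of 26.0 kcal/mol for the barrier in electronic energy above the minimum at the reactant end of the path at B3LYP-D3(BJ)/def2-SVP in the gas phase lies 8.0 kcal/mol over the calculated value.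

Do C7-C5 and C4-C2 change together or one after the other? C7-C5 reaches half of its change at 49% of the stretch of the path in which the bonds change, and C4-C2 reaches half of its change at 58% of that stretch. The blind forecast that C7-C5 would change before C4-C2 along the path has the numbers leaning in its favour: they put C7-C5 ahead, though not by enough on every measure for a firm call.

And how many stages do you count on this path? The forecast that the path would run in one stage holds: the path has a single stage.

Now look again at C7-C5 and C4-C2: 99% into the stretch of the path in which the bonds change, the electronic energy at B3LYP-D3(BJ)/def2-SVP in the gas phase stands at 20.9 kcal/mol below the minimum at the reactant end of the path; C7-C5 is 1.56 Å long (bond order 0.98), C4-C2 is 1.77 Å long (0.88). The point at 99% of that stretch is not the path's end: its energy stands 17.6 kcal/mol above the minimum at the product end of the path. The step as a whole comes out with a -38.5 kcal/mol reaction energy in electronic energy between the minima at the two ends of the path at B3LYP-D3(BJ)/def2-SVP in the gas phase.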